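`C/[N:8]=[N+:5](\C)[N-:1]C(=O)C(F)(F)F.COC(=O)C[C:3]#[CH:4]`

The ring in which the bonds change has five atoms, N1, N5, N8, C4 and C3, labelled in this reaction: `C/[N:8]=[N+:5](\C)[N-:1]C(=O)C(F)(F)F.COC(=O)C[C:3]#[CH:4]>>COC(=O)C[C:3]1=[CH:4][N:8](C)[N:5](C)[N:1]1C(=O)C(F)(F)F`. Three of these atoms belong to one molecule, a neutral chain of three nitrogens. N8 carries a methyl group and a double bond to N5. N5, the middle nitrogen, carries another methyl group and a formal positive charge. N1, at the other end of the chain, carries a formal negative charge and a trifluoroacetyl group, bonded to it through the carbonyl carbon. The remaining two atoms belong to the other molecule, a small methyl ester with a carbon-carbon triple bond at the end of its chain. C4 is the end carbon of that triple bond and bears one hydrogen. C3 is the inner carbon and bears a methylene group, which links it to the ester carbonyl. Two bonds form and none breaks: N8-C4 forms at one end of the nitrogen chain and N1-C3 forms at the other. N8-N5 drops to a single bond, and C4-C3 goes from a triple to a double bond. The new ring of the product carries no formal charges, and each of its three nitrogens now has single bonds alone.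

The numbers of 47 reactions of our own computing, each, as drawn, a 1,3-dipolar cycloaddition of an azimine to an alkyne, stand together on a card (a summary in numbers, counted over reactions of one class) of this reaction's class; they all pair an azimine that bears methyl groups on its middle nitrogen and one end nitrogen and a group on the other, with a terminal alkyne; where a reaction has more than one path, the card counts the one that bonds the substituted carbon of the alkyne to the end nitrogen of the dipole that bears no methyl group; each holds 15 to 19 non-hydrogen atoms in all. The level is ωB97M-V/def2-TZVP//B3LYP-D3(BJ)/def2-SVP in the gas phase, the energies are electronic, and a barrier counts from the separated molecules. Half of the card's barriers lie under 15.1 kcal/mol, half over it; the middle eight tenths reach from 11.3 kcal/mol to 17.7 kcal/mol. Tried on its own members, each left out in turn, the median of the others misses the calculated barrier by 2.4 kcal/mol on the mean; 51% of these estimates lie within two kcal/mol. The card's estimate for this reaction, made without it, comes to 15.2 kcal/mol. Computed for this reaction itself, the barrier is 7.9 kcal/mol. Held against the range that eight in ten of the card's barriers fill, this barrier lies under its lower end. By 7.3 kcal/mol the estimate is too high: a miss larger than the card's mean error, 2.4 kcal/mol. At the saddle point, eight of ten of the card's reactions show N8-C4 at 1.96 Å to 2.06 Å; estimate 2.01 Å, calculation 2.03 Å; eight of ten of the card's reactions show N1-C3 at 2.24 Å to 2.46 Å; estimate 2.33 Å, calculation 2.23 Å. Which of the two forming bonds is the longer, the estimate has right: N1-C3.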